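`CCOC(=O)[C:4]([C:9](C)=[CH2:5])=[N+:6]=[N-:2]`

The bond to be made is C5-N2, between the two ends of the chain in `CCOC(=O)[C:4]([C:9](C)=[CH2:5])=[N+:6]=[N-:2]>>CCOC(=O)[C:4]1=[C:9](C)[CH2:5][N:2]=[N:6]1`. As drawn, from left to right, this step is a 1,5-electrocyclisation of a vinyldiazo compound to a 3H-pyrazole. The reactant, `[CH2:5]=[C:9](C)[C:4](=[N+:6]=[N-:2])C(=O)OCC`, holds C5, C9, C4, N6 and N2 in an open chain. C5 is a terminal methylene carbon, double-bonded to C9. C9 carries a methyl group and is singly bonded to C4. C4 carries the ethyl ester group through the carbonyl carbon of that ester, and it is also the carbon of the diazo group, double-bonded to N6. N6 bears the formal positive charge, and N2, the outer nitrogen, bears the formal negative charge. In the same step, C5-C9 drops to a single bond and C9-C4 rises to a double bond. What is new in `CCOC(=O)[C:4]1=[C:9](C)[CH2:5][N:2]=[N:6]1` is a five-membered ring of C4, C9, C5, N2 and N6: C5 is now a ring methylene bearing N2, C4 bears N6 through a single bond, and both nitrogens are formally neutral. The two barriers are taken from the reactant at its lowest located minimum; one level serves throughout, B3LYP-D3(BJ)/def2-SVP in the gas phase, for geometries and harmonic frequencies too; in this class one molecule passes through the saddle point. A barrier with zero-point energy is the electronic barrier plus the change in the energy that vibrations retain at absolute zero. In electronic energy the barrier is 26.7 kcal/mol, with zero-point energy 25.6 kcal/mol: this step's correction comes to -1.1 kcal/mol. The class is counted over 74 steps: their median correction is -1.0 kcal/mol, and four in five of them fall between -1.2 kcal/mol and -0.8 kcal/mol; the step told here lies inside that range. An estimate for a further step of the class: its electronic barrier with 1.0 kcal/mol taken off, give or take 0.2 kcal/mol; at least four counted steps in five bear that out. Applied here the rule yields 25.7 kcal/mol, the calculation 25.6 kcal/mol; that leaves 0.1 kcal/mol, which is inside the margin.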